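`N#C[C:9]1=[CH:1][CH:2]=[CH:7]C1.c1coc([CH:4]=[S:5])n1`

The ring in which the bonds change has six atoms: C9, C1, C2 and C7 from the diene `N#C[C:9]1=[CH:1][CH:2]=[CH:7]C1`, and C4 and S5 from `c1coc([CH:4]=[S:5])n1`. Draw the two partners side by side and the job is plain to read. C9 carries the cyano group and C7 carries a hydrogen. C4 carries the oxazole ring, and S5 is the sulfur of the carbon-sulfur double bond. The ends of the diene are C9 and C7, and each of them must find a partner.

One way of pairing them up looks like this: `N#C[C:9]1=[CH:1][CH:2]=[CH:7]C1.c1coc([CH:4]=[S:5])n1>>N#C[C@@:9]12C[C@@H:7]([CH:2]=[CH:1]1)[C@H:4](c1ncco1)[S:5]2`. Here C7-C4 and C9-S5 form, C4-S5, C9-C1 and C2-C7 drop to single bonds and C2-C1 rises to a double bond. The other pairing swaps the ends of the diene, and then C9-C4 and C7-S5 form. Each pairing comes in two shapes, exo and endo. That makes four paths from the same two molecules.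

With sulfur on C9, the exo sulfur at more-substituted end path leads to `N#C[C@:9]12[CH:1]=[CH:2][C@H:7](C1)[C@H:4](c1ncco1)[S:5]2` and the endo sulfur at more-substituted end path leads to `N#C[C@:9]12[CH:1]=[CH:2][C@H:7](C1)[C@@H:4](c1ncco1)[S:5]2`. With sulfur on C7, the exo sulfur at less-substituted end path leads to `N#C[C@]12C=C[C@H](C1)S[C@@H]2c1ncco1` and the endo sulfur at less-substituted end path leads to `N#C[C@@]12C=C[C@@H](C1)S[C@@H]2c1ncco1`. A chemist planning this step has a few plain questions. How high is the barrier on each path? Does the choice of diene end change it, and does exo against endo change it? Do the two new bonds keep pace on the way up?

For the bond-by-bond reading, the charges are IAO charges and the bond orders are of Wiberg's kind, in the IAO basis, at B3LYP-D3(BJ)/def2-SVP. How far have the new bonds got by the time each path reaches its transition state? Start with what the four paths share: the transition state is central in all four paths. With sulfur going to C9, the two forming bonds have made 40% of their change in bond order on average at the transition state of the exo sulfur at more-substituted end path, and the two forming bonds have made 40% of their change in bond order on average at the transition state of the endo sulfur at more-substituted end path. With sulfur going to C7, the two forming bonds have made 42% of their change in bond order on average at the transition state of the exo sulfur at less-substituted end path, and the two forming bonds have made 41% of their change in bond order on average at the transition state of the endo sulfur at less-substituted end path.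

That average can hide a difference between the two bonds of a pair, and each pair needs its own look. For the paths with sulfur on C9, C9-S5 and C7-C4 are about equally far along at the transition state of the exo sulfur at more-substituted end path, and at the transition state of the endo sulfur at more-substituted end path, C7-C4 and C9-S5 are about equally far along. For the paths with sulfur on C7, at the transition state of the exo sulfur at less-substituted end path, C7-S5 is further along than C9-C4, and at the transition state of the endo sulfur at less-substituted end path, C7-S5 is further along than C9-C4. Set side by side as one figure for each path, in rising order of the synchronicity at the transition state: the endo sulfur at less-substituted end path, 0.66; the exo sulfur at less-substituted end path, 0.72; the exo sulfur at more-substituted end path, 0.98, and the endo sulfur at more-substituted end path, 1.00, about the same.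

Now the energies, and the setting, unless another is named: electronic energy, ωB97M-V/def2-TZVP//B3LYP-D3(BJ)/def2-SVP, the gas phase, with a barrier measured from the separated molecules. In the calculation, in rising order of the barrier in electronic energy above the separated molecules at ωB97M-V/def2-TZVP//B3LYP-D3(BJ)/def2-SVP in the gas phase: the endo sulfur at less-substituted end path, 4.9 kcal/mol, and the exo sulfur at less-substituted end path, 4.9 kcal/mol, about the same; the endo sulfur at more-substituted end path, 6.0 kcal/mol; the exo sulfur at more-substituted end path, 7.1 kcal/mol. The two paths with sulfur on C7 deserve a direct comparison: the barrier in electronic energy above the separated molecules at ωB97M-V/def2-TZVP//B3LYP-D3(BJ)/def2-SVP in the gas phase of the exo sulfur at less-substituted end path and that of the endo sulfur at less-substituted end path lie 0.0 kcal/mol apart, which counts as about the same. The endo sulfur at less-substituted end path and the exo sulfur at less-substituted end path lie too close to name a winner. Turning to the endo path with sulfur on C9, the barrier in electronic energy above the separated molecules at ωB97M-V/def2-TZVP//B3LYP-D3(BJ)/def2-SVP in the gas phase of the endo sulfur at more-substituted end path lies 1.1 kcal/mol above that of the endo sulfur at less-substituted end path. For its exo partner, the barrier in electronic energy above the separated molecules at ωB97M-V/def2-TZVP//B3LYP-D3(BJ)/def2-SVP in the gas phase of the exo sulfur at more-substituted end path lies 2.2 kcal/mol above that of the endo sulfur at less-substituted end path. The four paths span a range of 2.2 kcal/mol between the lowest and the highest value of the barrier in electronic energy above the separated molecules at ωB97M-V/def2-TZVP//B3LYP-D3(BJ)/def2-SVP in the gas phase in the series.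

What about the products, once the ring is closed? Here the calculation has it that in rising order of the reaction energy in electronic energy between the separate, relaxed molecules of the two sides at ωB97M-V/def2-TZVP//B3LYP-D3(BJ)/def2-SVP in the gas phase: the endo sulfur at less-substituted end path, -28.0 kcal/mol, and the exo sulfur at less-substituted end path, -27.9 kcal/mol, and the exo sulfur at more-substituted end path, -27.7 kcal/mol, and the endo sulfur at more-substituted end path, -27.1 kcal/mol, about the same.

Now S5 itself, the atom whose new partner is the difference between the two pairings. In rising order of the charge on S5 at the transition state: the endo sulfur at more-substituted end path, -0.02 e, and the exo sulfur at more-substituted end path, 0.00 e, about the same; the exo sulfur at less-substituted end path, 0.05 e, and the endo sulfur at less-substituted end path, 0.06 e, about the same. Does the charge on S5 go along with the barrier here? Among the four paths, in every pair that differs in both, the lower barrier in electronic energy above the separated molecules at ωB97M-V/def2-TZVP//B3LYP-D3(BJ)/def2-SVP in the gas phase goes with the more positive charge on S5 at the transition state; in one further pair the barrier differs though that charge does not.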